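In `C1=C[C@@H](CCC1)c1c(c(C(C)(C)C)[c:2]c(OC[CH:8]=[CH2:7])c1)O>>c1(c(c([c:2]2[C@H:8]([CH2:7])COc2c1)C(C)(C)C)O)[C@@H]1CCCC=C1`, C2 is a ring carbon that carries no substituent and bears the unpaired electron. One neighbour of C2 holds the tert-butyl group, and the other holds the oxygen of the allyl chain. The remaining ring positions carry a hydroxyl group, a hydrogen and a cyclohexenyl ring. In the chain, C8 is the inner alkene carbon, bonded to the methylene carbon on oxygen, and C7 is the terminal methylene carbon. In kind, the step is a five-membered ring closure by an aryl radical onto an allyl group. C8-C2 forms, and C7-C8 drops to a single bond. In the product C8 is a ring member, and C7 hangs from it as a methylene end with the unpaired electron. How far apart are C2 and C8 at the saddle, and how much has the alkene bond stretched there? The computed alkene bond appears as C7-C8 at 1.32 Å at the reactant end. The calculation locates the new contact with a C8-C2 distance of 2.24 Å at the saddle point, beside a C7-C8 length of 1.36 Å in the transition structure. The closed ring has C8-C2 at 1.53 Å in the path's last minimum, with C7-C8 measuring 1.49 Å at the end of the path. How high is the barrier to this closure, and where does the step finish in energy? The origin of the energies and geometries is OrbMol v2, a neural network potential. The scale is gas-phase electronic energy, from the starting minimum. The closure of the ring comes out with a 6.0 kcal/mol barrier. The step finishes with a -26.9 kcal/mol reaction energy, from start to end of the path. The path was followed from a single initial conformer. The potential approximates ωB97M-V/def2-TZVPD.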